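Question: what does this step do to its two molecules, atom by atom? The groups at the reacting atoms can be read off the reaction as drawn, `Fc1ccccc1[C:4]#[N+:2][S-:8].OC[C:6]#[CH:3]>>OC[c:6]1[c:4](-c2ccccc2F)[n:2][s:8][cH:3]1`: C4 carries a phenyl ring with a fluorine ortho to that attachment, C6 carries a hydroxymethyl group, and C3 carries one hydrogen. The step drawn here, read from left to right, is a 1,3-dipolar cycloaddition of a nitrile sulfide to an alkyne. Answer: on the left, the nitrile sulfide `Fc1ccccc1[C:4]#[N+:2][S-:8]` joins C4 to N2 by a triple bond and ends in S8, with a formal positive charge on N2 and a formal negative charge on S8. The alkyne `[CH:3]#[C:6]CO` has its triple bond between C6 and C3, and C3 is its terminal carbon. On the right stands one neutral molecule, `OC[c:6]1[cH:3][s:8][n:2][c:4]1-c1ccccc1F`, built on a five-membered ring of C4, N2, S8, C3 and C6. Two bonds are new: C4-C6 forms between the aryl-bearing carbon of the nitrile sulfide and the inner alkyne carbon, and S8-C3 forms between the sulfur and the terminal alkyne carbon. The ring on the right holds C4-N2 and C6-C3 as well, no longer as triple bonds. The formal charges on N2 and S8 are gone.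

The energies are electronic, in the gas phase; by reaction energy is meant the difference between the separate, relaxed molecules of the two sides; the geometries come from B3LYP-D3(BJ)/def2-SVP and stay the same at both levels. This step's reaction energy reads -81.6 kcal/mol at M06-2X/def2-TZVP and -88.4 kcal/mol at ωB97M-V/def2-TZVP: the reaction energy shifts by -6.8 kcal/mol. In this class, with 396 steps counted, shifts run from -7.8 kcal/mol to -5.9 kcal/mol in eight cases of ten, with a median of -6.8 kcal/mol; among those counted, this step lies inside that span. With a further step of this class in hand, the reaction energy at ωB97M-V/def2-TZVP is estimated as the one at M06-2X/def2-TZVP less 6.8 kcal/mol; the margin is 1.0 kcal/mol, as far as that span reaches from the median; such a margin covers the move from one level to the other and says nothing of the error left at the second. On this step -81.6 kcal/mol less 6.8 kcal/mol gives -88.4 kcal/mol, which is the value computed at ωB97M-V/def2-TZVP to the tenth.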